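A: Read the two reactants as drawn, `O=[CH:6][NH:5][CH:1]=O` and `C[C:6](=O)[NH:5][CH:1]=O`. In each, N5 is bonded to two carbonyl carbons, C1 and C6. C1 carries H1. The group on C6 is hydrogen in one member and methyl in the other.

B: So the change sits directly on a reacting atom?

A: Yes. C6-H1 forms, C1-H1 breaks, and the bond between N5 and C6 breaks. The reacting atoms C1, N5, C6 and H1 make a ring of four atoms at the saddle point. The products are an aldehyde and `N=C=O`.

B: What would one expect from the structures alone?

A: The forecaster reasoned that H1 moves to C6 with hydride-like character. It reasoned that a methyl group pushes electron density onto C6, so that C6 should accept H1 less readily. The forecaster judged that the methyl group stabilises reactant and product carbonyl alike, so the reaction energies should not offset this. The hydrogen member was therefore expected to reach its transition state more easily.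

B: Which convention do the energies use?

A: For the energies, what follows is electronic energy at ωB97X-D3/def2-TZVP in the gas phase wherever nothing else is named, with each barrier counted from the reactant as the data set optimised it. The energies at ωB97X-D3/def2-TZVP are those of the data set of Grambow, Pattanaik and Green; the set checked for each saddle point that the motion of the imaginary mode fits the bonds that change and reports no path followed down from any of them; bond orders, charges and any energy named at B3LYP-D3(BJ)/def2-SVP are ours, on the data set's geometries.

B: And the two barriers?

A: The calculation gives this much: the barrier in electronic energy at ωB97X-D3/def2-TZVP in the gas phase (above the reactant as the data set optimised it) of the methyl member and that of the hydrogen member lie 0.1 kcal/mol apart, which counts as about the same. On the barriers: the blind forecast that the hydrogen member would have the lower barrier does not hold: the barrier in electronic energy at ωB97X-D3/def2-TZVP in the gas phase (above the reactant as the data set optimised it) for the hydrogen member, 75.6 kcal/mol, and that for the methyl member, 75.7 kcal/mol, are about the same.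

B: Then look at each saddle point. What do bond order and charge mean here?

A: Throughout, by bond order is meant the Wiberg bond order in the IAO basis, by charge the IAO charge, at B3LYP-D3(BJ)/def2-SVP on the data set's geometries. The methyl group stands on C6. The bonds to ask about are the two at that atom. In the calculation, at the transition state of the hydrogen member, C6-H1 and N5-C6 are about equally far along. Next to that, at the transition state of the methyl member, C6-H1 is less advanced than C6-N5.

B: Where does each saddle point stand between its two sides?

A: By the calculation, the transition state is central in both members. Also, the two members are about the same in the mean share of their change in bond order that the three forming and breaking bonds have made, the charge on H1 and the synchronicity, all at the transition state.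

B: Which charges differ, beginning at C6?

A: The calculation finds that the charge on C6 at the transition state of the hydrogen member, 0.24 e, is more negative than that at the transition state of the methyl member, 0.40 e. At the nitrogen, the charge on N5 at the transition state of the hydrogen member, -0.44 e, is more positive than that at the transition state of the methyl member, -0.49 e. At the formyl carbon, the charge on C1 at the transition state of the hydrogen member, 0.47 e, is more positive than that at the transition state of the methyl member, 0.44 e.

B: And the two product sides?

A: According to the calculation, the reaction energy in electronic energy at ωB97X-D3/def2-TZVP in the gas phase (between the two sides as the data set optimised them) for the hydrogen member, 21.2 kcal/mol, is higher than that for the methyl member, 17.8 kcal/mol. At this level, the reaction energies lie further apart than the forecaster expected, in the methyl member's favour.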